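`O=c1o[cH:8][cH:2][cH:3][c:6]1C(F)(F)F.CC(C)(C)[C:7]#[CH:9]>>CC(C)(C)[C:7]1=[CH:9][C@H:8]2OC(=O)[C@:6]1(C(F)(F)F)[CH:3]=[CH:2]2`

`O=c1o[cH:8][cH:2][cH:3][c:6]1C(F)(F)F.c1ccc([C:7]#[CH:9])nc1>>O=C1O[C@@H:8]2[CH:2]=[CH:3][C@@:6]1(C(F)(F)F)[C:7](c1ccccn1)=[CH:9]2`

Each of the two reactions drawn here, read from left to right, is a Diels-Alder reaction of a 2-pyrone with an alkyne.

The single change between the two drawings is the group on C7: the tert-butyl member carries a tert-butyl group there, a carbon bearing three methyl groups, and the 2-pyridyl member carries a pyridine ring, joined through the ring carbon next to its nitrogen. The pyrone is the same molecule in both members. Its six-membered ring is made of the ring oxygen, the carbonyl carbon, C6, C3, C2 and C8, with a trifluoromethyl group on C6 and a hydrogen on each of C3, C2 and C8. C6 stands next to the carbonyl carbon, and C8 stands next to the ring oxygen. The partner in each member is a terminal alkyne, with C7 triple-bonded to C9 and a hydrogen on C9. In both members two bonds form, C6-C7 and C8-C9, and no bond breaks as drawn. C7-C9 drops to a double bond, C3-C2 rises to a double bond, and C6-C3 and C2-C8 each drop to a single bond. The changed group stands directly on C7, an atom that gains a new bond. Each product has a new six-membered carbon ring of C6, C3, C2, C8, C9 and C7, bridged between C6 and C8 by the carbonyl carbon and the ring oxygen. The trifluoromethyl group stays on C6, and the varied group stays on the neighbouring C7.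

Each structure is the one optimised in the gas phase, and the solvent model is laid on it by a single point; which barrier is the lower is said only for gaps over 1.0 kcal/mol; either member's barrier starts from the separated molecules; every barrier below is an electronic energy at B3LYP-D3(BJ)/def2-SVP.

The barriers in the gas phase are 18.9 kcal/mol for the tert-butyl member and 14.2 kcal/mol for the 2-pyridyl member: the 2-pyridyl member has the lower one, by 4.7 kcal/mol.

For the tert-butyl member the barrier in a conductor-like polarizable continuum model of toluene is 19.4 kcal/mol, for the 2-pyridyl member it is 15.1 kcal/mol: the two lie 4.3 kcal/mol apart, and the 2-pyridyl member has the lower barrier.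

With the change of medium the tert-butyl member's barrier moves by +0.5 kcal/mol and the 2-pyridyl member's by +0.9 kcal/mol; taken as the 2-pyridyl member's barrier less the tert-butyl member's, the gap is -4.7 kcal/mol in the gas phase and -4.3 kcal/mol in the conductor-like model of toluene, a move of 0.4 kcal/mol.

Across 533 counted pairs of 315 reactions in this class, a gap moves by 0.2 kcal/mol in the median where a barrier moves by 0.7 kcal/mol (sizes alone), and by 0.5 kcal/mol or less in eight pairs of ten; 344 of the pairs have a gap that is called in the gas phase: in the conductor-like model of toluene the order is kept in 320 of these, turned round in none and too close to call in 24; this pair is one of those counted.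

When a further pair of the class is taken up, the gap in the conductor-like model of toluene is usually found within 0.5 kcal/mol of the gap in the gas phase; a barrier by itself moves by 0.7 kcal/mol in the median, at least twice as far as a gap (0.2 kcal/mol); these numbers are on the change of medium alone, not on how true the continuum model is.

Worked on this pair: a move of 0.4 kcal/mol, within the 0.5 kcal/mol that eight of ten keep; the 2-pyridyl member has the lower barrier in the gas phase and in the conductor-like model of toluene alike: the order holds.

How often such an estimate holds was counted on some computed cases of the class; for further cases it may hold less often.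

Outside that comparison, on the same geometries, the more reliable ωB97M-V/def2-TZVP gives gas-phase barriers of 26.0 kcal/mol for the tert-butyl member and 22.7 kcal/mol for the 2-pyridyl member.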